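`C[Si-:5](C)[S@H+:2]CCC(F)(F)F>>C[SiH:5](C)[S:2]CCC(F)(F)F`

`C[Si-:5](C)[S@@H+:2]CCc1cc(F)cc(F)c1>>C[SiH:5](C)[S:2]CCc1cc(F)cc(F)c1`

The two reactions drawn here belong to one class: read from left to right, each is a shift of a hydrogen from sulfur to silicon in the Lewis adduct of a silylene with a single thiol molecule, the second half of the insertion into the S-H bond, computed in the gas phase.

In both reactions the reacting atoms are the same three. Si5 carries two methyl groups and a formal negative charge; it is bonded to S2, which carries a formal positive charge, the hydrogen H2 and a two-carbon chain. The trifluoromethyl member and the 3,5-difluorophenyl member change the same two bonds: Si5-H2 forms and S2-H2 breaks, as H2 passes from sulfur to silicon. Si5-S2 is drawn as a single bond on both sides of the arrow. The two members differ in one group, at the end of the chain. Counted from S2, the chain runs through two methylene carbons, and the second of these bears a trifluoromethyl group in the trifluoromethyl member and a 3,5-difluorophenyl group in the 3,5-difluorophenyl member. That group stands on no atom that gains or loses a bond, and on no neighbour of one: the two methylene carbons lie between it and S2. Each product is a neutral molecule with no formal charges, in which Si5 bears the two methyl groups, the former H2 and S2, and S2 bears Si5 and the chain.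

Both members' barriers are counted from the reactant at its lowest located minimum; the geometries come from B3LYP-D3(BJ)/def2-SVP for both kinds of energy, the harmonic frequencies from the same level; gaps of 1.0 kcal/mol or less are left uncalled; the barriers are given at B3LYP-D3(BJ)/def2-SVP, in the gas phase, all of them; to get the zero-point-corrected energy, the harmonic vibrations' zero-point energy is added to the electronic energy.

In electronic energy, the trifluoromethyl member has a barrier of 10.6 kcal/mol and the 3,5-difluorophenyl member one of 8.4 kcal/mol; the 3,5-difluorophenyl member's is the lower by 2.2 kcal/mol.

In the zero-point-corrected energy the calculation gives 8.4 kcal/mol for the trifluoromethyl member and 6.3 kcal/mol for the 3,5-difluorophenyl member; between the two lies a gap of 2.1 kcal/mol, the 3,5-difluorophenyl member being the lower.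

Going from electronic energy to the zero-point-corrected energy, the barrier of the trifluoromethyl member moves by -2.2 kcal/mol, that of the 3,5-difluorophenyl member by -2.1 kcal/mol: the gap (the 3,5-difluorophenyl member's barrier less the trifluoromethyl member's) goes from -2.2 kcal/mol to -2.1 kcal/mol and so moves by 0.1 kcal/mol.

With 157 pairs of 136 reactions of this class counted, the median size of a barrier's move is 2.3 kcal/mol, that of a gap's move 0.1 kcal/mol; 0.2 kcal/mol or less is the move of eight gaps in ten; taken over the 58 pairs whose gap is called in electronic energy: the same order in the zero-point-corrected energy in 57, the other order in none, too close to call in 1; this pair is among those counted.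

Should a further pair of this class come up, carry the gap over from electronic energy to the zero-point-corrected energy unchanged and allow 0.2 kcal/mol, which covers eight cases of ten; against a gap's 0.1 kcal/mol, a barrier's own median move is 2.3 kcal/mol: twice as much or more; what is counted is what the change of the kind of energy does to a pair's gap, not the error of the harmonic treatment.

This pair's own move of the gap, 0.1 kcal/mol, lies within the 0.2 kcal/mol that covers eight cases of ten; the 3,5-difluorophenyl member has the lower barrier in electronic energy and in the zero-point-corrected energy alike: the order holds.

How often such an estimate holds was counted on some computed cases of the class; for further cases it may hold less often.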